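Start at the reactant end of the path, where no bond has yet changed, and take nothing on trust but the drawing. The step as drawn is `[CH:2]#[N+:5][NH-:8].CS(=O)(=O)/[N:9]=[CH:6]/c1ccccc1>>CS(=O)(=O)[N:9]1[CH:2]=[N:5][NH:8][C@H:6]1c1ccccc1`.

The step drawn here, read from left to right, is a 1,3-dipolar cycloaddition of a nitrile imine to an imine.

Read the left side atom by atom. In `[CH:2]#[N+:5][NH-:8]`, C2 carries one hydrogen and is drawn with a triple bond to N5. N5 bears a positive formal charge and a single bond to N8. N8 carries one hydrogen and a negative formal charge. The two charges sit on neighbouring atoms, so the molecule as a whole is neutral. In `CS(=O)(=O)/[N:9]=[CH:6]/c1ccccc1`, N9 is drawn with a double bond to C6. N9 also bears the methylsulfonyl group, and C6 bears one hydrogen and the phenyl ring.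

Now the right side, `CS(=O)(=O)[N:9]1[CH:2]=[N:5][NH:8][C@H:6]1c1ccccc1`. Here C2 is bonded to N9 and N8 is bonded to C6: C2-N9 forms, and N8-C6 forms. The molecule on the right holds a ring of five atoms, with the methylsulfonyl group on N9 and the phenyl ring on C6. N9-C6 drops to a single bond. C2-N5 is drawn triple on the left and double on the right. N5-N8 is drawn single on both sides. The hydrogen on C2 stays on C2, and the hydrogen on N8 stays on N8. The formal charges are gone from the drawing.

Lengths and energies have to come from the calculation. Unless something else is named, an energy here is an electronic energy at B3LYP-D3(BJ)/def2-SVP in the gas phase and a barrier is counted from the complex of the two partners. The charges are IAO charges and the bond orders are of Wiberg's kind, in the IAO basis.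

Take C2 and N9, then N8 and C6: how far apart do they stand? 26% into the stretch of the path in which the bonds change, the electronic energy at B3LYP-D3(BJ)/def2-SVP in the gas phase stands at 8.4 kcal/mol above the complex of the two partners; C2-N9 is 2.50 Å long (bond order 0.09), N8-C6 is 2.43 Å long (0.15).

The atoms to watch remain C2, N9, N8 and C6. Where on the stretch does the transition state lie? The transition state comes at 47% of the stretch of the path in which the bonds change.

How high is that transition state? In the calculation it has a barrier that comes to 11.3 kcal/mol above the complex of the two partners, in electronic energy at B3LYP-D3(BJ)/def2-SVP in the gas phase. Beside it stands a barrier that comes to 10.8 kcal/mol above the complex of the two partners, in electronic energy at ωB97M-V/def2-TZVP//B3LYP-D3(BJ)/def2-SVP in the gas phase.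

How much of their change in bond order have C2-N9 and N8-C6 made at that transition state? The two forming bonds have made 28% of their change in bond order at the transition state, on average: by that measure (under 40% early, over 60% late) it is early; where it lies on the way, in per cent of the stretch, is another measure.

The path has a single stage.

Back to C2-N9 and N8-C6: how long are they at the next point to check? 98% into the stretch of the path in which the bonds change, the electronic energy at B3LYP-D3(BJ)/def2-SVP in the gas phase stands at 32.6 kcal/mol below the complex of the two partners; C2-N9 is 1.47 Å long (bond order 0.99), N8-C6 is 1.53 Å long (0.93). The point at 98% of that stretch is not the path's end: its energy stands 12.3 kcal/mol above the minimum at the product end of the path. The calculation finds a -44.9 kcal/mol reaction energy between the minima at the two ends of the path, in electronic energy at B3LYP-D3(BJ)/def2-SVP in the gas phase.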